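The diene `C/[CH:7]=[CH:6]/[CH:5]=[CH:8]/OC` carries a methoxy group on C8 and a methyl group on C7, the two ends of the chain C8, C5, C6, C7. The alkene `N#C/[CH:1]=[CH:2]/Cl` carries a cyano group on C1 and a chlorine atom on C2. Every reacting end thus bears one group of its own.

Which bonds must change to reach `CO[C@H:8]1[CH:5]=[CH:6][C@@H:7](C)[C@@H:1](C#N)[C@@H:2]1Cl`? C7-C1 forms and C8-C2 forms, so the methyl-bearing carbon is joined to the cyano-bearing one, and the methoxy-bearing carbon to the chlorine-bearing one. C6-C5 rises to a double bond. C7-C6 drops to a single bond, and C5-C8 and C1-C2 each drop to a single bond as well. The product as drawn is a cyclohexene with four stereocentres in a row.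

What does the saddle point look like? The reacting atoms form a ring of six atoms there, and the approach is endo. This structure and the minima on both sides were optimised at B3LYP-D3(BJ)/def2-SVP in the gas phase; each of the three further levels is a single point on those structures.

How high is the barrier, and how does its value differ from one level to another? A convention comes before any value: energies are given in electronic energy at B3LYP-D3(BJ)/def2-SVP in the gas phase, unless something else is named, and a barrier is counted from the separated molecules.

What does a change of level do to the barrier? For the single points, going from B3LYP-D3(BJ)/def2-SVP to M06-2X/def2-TZVP//B3LYP-D3(BJ)/def2-SVP, in electronic energy in the gas phase, raises the barrier, counted from the separated molecules, by 5.3 kcal/mol. With the basis set of the geometry kept, going from B3LYP-D3(BJ)/def2-SVP to ωB97X-D/def2-SVP//B3LYP-D3(BJ)/def2-SVP, in electronic energy in the gas phase, raises the barrier, counted from the separated molecules, by 4.1 kcal/mol. For the remaining level, going from B3LYP-D3(BJ)/def2-SVP to ωB97X-D/def2-TZVP//B3LYP-D3(BJ)/def2-SVP, in electronic energy in the gas phase, raises the barrier, counted from the separated molecules, by 7.8 kcal/mol.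

Which barriers stand behind these shifts? At the geometry's own level the saddle point has a 13.9 kcal/mol barrier in electronic energy above the separated molecules at B3LYP-D3(BJ)/def2-SVP in the gas phase. In the same order as above, the single points yield a 19.2 kcal/mol barrier in electronic energy above the separated molecules at M06-2X/def2-TZVP//B3LYP-D3(BJ)/def2-SVP in the gas phase. Next comes an 18.0 kcal/mol barrier in electronic energy above the separated molecules at ωB97X-D/def2-SVP//B3LYP-D3(BJ)/def2-SVP in the gas phase. The series closes with a 21.7 kcal/mol barrier in electronic energy above the separated molecules at ωB97X-D/def2-TZVP//B3LYP-D3(BJ)/def2-SVP in the gas phase.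

What of the energy between the two sides? The geometry's own level has a reaction energy in electronic energy between the separate, relaxed molecules of the two sides at B3LYP-D3(BJ)/def2-SVP in the gas phase that comes to -37.6 kcal/mol. The next level in the series yields a reaction energy in electronic energy between the separate, relaxed molecules of the two sides at M06-2X/def2-TZVP//B3LYP-D3(BJ)/def2-SVP in the gas phase that comes to -37.7 kcal/mol. Then there is a reaction energy in electronic energy between the separate, relaxed molecules of the two sides at ωB97X-D/def2-SVP//B3LYP-D3(BJ)/def2-SVP in the gas phase that comes to -44.6 kcal/mol. The remaining single point comes with a reaction energy in electronic energy between the separate, relaxed molecules of the two sides at ωB97X-D/def2-TZVP//B3LYP-D3(BJ)/def2-SVP in the gas phase that comes to -37.4 kcal/mol.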